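Let us start with what is drawn. We have two molecules of the same connectivity, `[H]/[N:2]=[CH:10]\N` and `[H]/N=[CH:4]/[NH2:7]`. In each, a carbon carries one hydrogen, an imine nitrogen and an amino group. In one molecule the reacting atoms are the imine nitrogen N2, the carbon C10 and its hydrogen H10. In the other they are the carbon C4 with its hydrogen H4, and the amino nitrogen N7 with one of its hydrogens, H7.

The products are `[NH2+]=[C-:10][NH2:2]`, `[H][H]` and `N=[C:4]=[NH:7]`. Reading across, H10-C10 breaks, C4-H4 breaks and N7-H7 breaks, while H10-H4 forms and H7-N2 forms. That makes three bonds lost and two new ones. The reacting atoms close a ring of seven at the transition state. In the drawing C10 ends with a formal negative charge between two nitrogens, its bond to N2 dropping to a single bond and its bond to the other nitrogen rising to a double bond, and C4 ends with two double bonds to nitrogen.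

What would one expect from this alone? The forecaster reasoned that the carbon left without its hydrogen should be a costly species. It reasoned that few strong bonds would be made in return for those given up. The step should therefore be strongly uphill, and the transition state was expected to be late. The forecaster thought that the transfer of H7 to N2 would make C10 ready to release H10 as a proton-like hydrogen. It expected H4 to leave as the hydride-like partner. The proton shift between the nitrogens should thus come first, and the hydrogens on carbon were expected to depart only afterwards. The forecaster pictured this as a path in two stages over a single transition state. The forecaster argued that the barrier should be very high because strong carbon-hydrogen bonds would be cleaved toward unstable products.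

Now we walk the path. Two conventions before we do: energies are given in electronic energy at B3LYP-D3(BJ)/def2-SVP in the gas phase, unless something else is named, and a barrier is counted from the complex of the two partners. Also, bond orders are Wiberg bond orders in the IAO basis and charges are IAO charges.

We stop once on the way up and look at where H7 stands between its two nitrogens, and at what the two hydrogens on carbon are doing: at 24% of the stretch of the path in which the bonds change the electronic energy at B3LYP-D3(BJ)/def2-SVP in the gas phase is 53.1 kcal/mol above the complex of the two partners, with H10-H4 at 1.55 Å (bond order 0.05), H7-N2 at 1.12 Å (0.64), H10-C10 at 1.13 Å (0.84), C4-H4 at 1.26 Å (0.79), N7-H7 at 1.71 Å (0.25).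

On the sequence: the blind forecast that H7-N2 would change before H10-C10 along the path holds: along the path H7-N2 changes before H10-C10. For the donor side of that same transfer the calculation gives that along the path H7-N2 and N7-H7 change together. For the two bonds from carbon to hydrogen, along the path C4-H4 and H10-C10 change together. On the shape of the path as a whole: the blind forecast that the path would run in two stages does not hold: along the path the bonds change in one stage.

Where is the top? According to the calculation, the transition state comes at 43% of the stretch of the path in which the bonds change. On its character: the blind forecast that the transition state would be late holds: judged by how far the bond changes have come, the transition state is late.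

How high is it? The calculation gives a barrier of 76.8 kcal/mol in electronic energy above the complex of the two partners at B3LYP-D3(BJ)/def2-SVP in the gas phase. On the same geometries the second method gives a barrier of 85.2 kcal/mol in electronic energy above the complex of the two partners at ωB97M-V/def2-TZVP//B3LYP-D3(BJ)/def2-SVP in the gas phase. On the height: the blind forecast of 56.0 kcal/mol for the barrier in electronic energy above the complex of the two partners at B3LYP-D3(BJ)/def2-SVP in the gas phase came out 20.8 kcal/mol too low.

What remains is the product end, where we look at the dihydrogen distance and at the gaps that have opened to C10 and C4: at 100% of the stretch of the path in which the bonds change the electronic energy at B3LYP-D3(BJ)/def2-SVP in the gas phase is 56.3 kcal/mol above the complex of the two partners, with H10-H4 at 0.78 Å (bond order 0.92), H7-N2 at 1.02 Å (0.85), H10-C10 at 2.27 Å (0.06), C4-H4 at 2.86 Å (0.00), N7-H7 at 1.99 Å (0.06).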